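`Fc1cccc([C:6]2=[CH:8][CH2:1][S:3][CH:9]=[CH:5]2)c1`

S3-C1 is the bond to be broken in `Fc1cccc([C:6]2=[CH:8][CH2:1][S:3][CH:9]=[CH:5]2)c1>>Fc1cccc(/[C:6]([CH:8]=[CH2:1])=[CH:5]/[CH:9]=[S:3])c1`, and no new bond joins atoms that were apart.

The step drawn here, read from left to right, is a six-electron ring opening of a 2H-thiopyran, in which the bond from sulfur to the saturated ring carbon breaks, to an open-chain thiocarbonyl compound with a cis middle double bond.

What does the reactant hold? Its six-membered ring runs through C6, C8, C1, S3, C9 and C5, with sulfur between the methylene carbon C1 and the alkene carbon C9. The ring's two double bonds are C6-C8 and C5-C9. C6 bears a phenyl ring with fluorine meta to the link; C8, C5 and C9 bear one hydrogen each.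

What becomes of the bonds next to the one that breaks? S3-C9 rises to a double bond, C1-C8 rises to a double bond, and C6-C5 rises to a double bond. C8-C6 drops to a single bond, and C5-C9 drops to a single bond.

What is new in the product? The ring is open. S3 now bears C9 alone, as a terminal thiocarbonyl sulfur, and C1 bears C8 and two hydrogens, as a terminal methylene carbon.

Gas phase, electronic energies, barriers from the reactant at its lowest located minimum; the geometries come from B3LYP-D3(BJ)/def2-SVP.

22.8 kcal/mol at B3LYP-D3(BJ)/def2-SVP, 30.9 kcal/mol at ωB97M-V/def2-TZVP: this step's barrier moves by +8.1 kcal/mol between the two.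

In its class 290 steps are computed alike, median move +8.0 kcal/mol; eight of ten of those steps lie between +7.2 kcal/mol and +8.5 kcal/mol: this step lies inside that span.

What to allow for on a next step of this class computed alike: 0.8 kcal/mol around the barrier at B3LYP-D3(BJ)/def2-SVP with the class's median added, as in eight of ten or more of these steps.

Taken as it is, this step's barrier at B3LYP-D3(BJ)/def2-SVP misses the one at ωB97M-V/def2-TZVP by 8.1 kcal/mol; the class's median added gives a sum of 30.8 kcal/mol, 0.1 kcal/mol away: within the allowance.

The 290 steps counted include this step.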